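`Br[C:7]([CH:1]=[CH2:6])=[CH2:8].CC(=O)/[CH:2]=[CH:5]/Cl`

Two carbon-carbon bonds have to be made in this reaction, C6-C2 and C8-C5, and no drawn bond breaks. C6-C1, C7-C8 and C2-C5 each drop to a single bond, and C1-C7 rises to a double bond. One molecule is a diene whose four carbons run C6, C1, C7, C8, with double bonds at C6-C1 and C7-C8 and a single bond at C1-C7. The other is an alkene, written with its labels as `CC(=O)/[CH:2]=[CH:5]/Cl`, the same in all six members; its double bond is C2-C5, C2 carries an acetyl group and C5 carries a chlorine atom. The end carbons of the diene are the ones that bond to the alkene: C6 to C2 and C8 to C5. For the bromo member the whole change is drawn as `Br[C:7]([CH:1]=[CH2:6])=[CH2:8].CC(=O)/[CH:2]=[CH:5]/Cl>>CC(=O)[C@H:2]1[CH2:6][CH:1]=[C:7](Br)[CH2:8][C@@H:5]1Cl`. The product `CC(=O)[C@H:2]1[CH2:6][CH:1]=[C:7](Br)[CH2:8][C@@H:5]1Cl` holds a ring of six carbons, C2, C6, C1, C7, C8 and C5, and the double bond inside that ring lies between C1 and C7. At the transition state the reacting atoms form a ring of six atoms in every member. Three questions stand open. How high is the barrier for each member? Which other quantity changes from one member to the next along with that barrier? And how far have the two new bonds come at the transition state?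

Only the group on C7 differs from member to member. The six dienes, in turn, are bromo `[CH2:6]=[CH:1][C:7](=[CH2:8])Br`, trifluoromethyl `[CH2:6]=[CH:1][C:7](=[CH2:8])C(F)(F)F`, fluoro `[CH2:6]=[CH:1][C:7](=[CH2:8])F`, methyl `[CH2:6]=[CH:1][C:7](=[CH2:8])C`, chloro `[CH2:6]=[CH:1][C:7](=[CH2:8])Cl` and cyano `[CH2:6]=[CH:1][C:7](=[CH2:8])C#N`. C7 is an inner carbon of the diene: it is bonded to C1 and C8 in the reactant and in the product alike, and neither of the two forming bonds ends on it. C8 is a direct neighbour of C7 and one end of C8-C5; C6 lies two bonds from C7, through C1, and is one end of C6-C2. The carbon next to the group thus bonds to C5, the carbon bearing chlorine. By the atom bound to C7 the members fall into two sets of three. In the bromo, fluoro and chloro members a halogen atom sits directly on C7. In the trifluoromethyl, methyl and cyano members a carbon atom sits there: in the trifluoromethyl and methyl groups that carbon bears three fluorines or three hydrogens, and in the cyano group it is triply bonded to nitrogen.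

The barrier comes next, and a common scale is needed for it: barriers are counted from the separated molecules; unless something else is named they are given in electronic energy, in the gas phase, at ωB97M-V/def2-TZVP//B3LYP-D3(BJ)/def2-SVP. Pairing one halogen member with one carbon-bound member gives a first view: the barrier in electronic energy above the separated molecules at ωB97M-V/def2-TZVP//B3LYP-D3(BJ)/def2-SVP in the gas phase for the bromo member, 17.7 kcal/mol, is higher than that for the trifluoromethyl member, 16.6 kcal/mol. A pairing of the same kind sets the fluoro member beside the methyl member: the barrier in electronic energy above the separated molecules at ωB97M-V/def2-TZVP//B3LYP-D3(BJ)/def2-SVP in the gas phase for the fluoro member, 18.2 kcal/mol, and that for the methyl member, 17.8 kcal/mol, are about the same. The remaining pair is chloro and cyano: the barrier in electronic energy above the separated molecules at ωB97M-V/def2-TZVP//B3LYP-D3(BJ)/def2-SVP in the gas phase for the chloro member, 17.7 kcal/mol, and that for the cyano member, 17.5 kcal/mol, are about the same. The whole series covers a range of 1.6 kcal/mol between the lowest and the highest value of the barrier in electronic energy above the separated molecules at ωB97M-V/def2-TZVP//B3LYP-D3(BJ)/def2-SVP in the gas phase in the series. Beside it stands a range of 1.6 kcal/mol between the lowest and the highest value of the barrier in electronic energy above the separated molecules at B3LYP-D3(BJ)/def2-SVP in the gas phase in the series.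

Does the reaction energy differ between the members as well? The calculation has a reaction energy of -48.9 kcal/mol in electronic energy between the separate, relaxed molecules of the two sides at ωB97M-V/def2-TZVP//B3LYP-D3(BJ)/def2-SVP in the gas phase for the methyl member. Next comes a reaction energy of -51.1 kcal/mol in electronic energy between the separate, relaxed molecules of the two sides at ωB97M-V/def2-TZVP//B3LYP-D3(BJ)/def2-SVP in the gas phase for the trifluoromethyl member. Then comes a reaction energy of -49.0 kcal/mol in electronic energy between the separate, relaxed molecules of the two sides at ωB97M-V/def2-TZVP//B3LYP-D3(BJ)/def2-SVP in the gas phase for the chloro member. Beside it stands a reaction energy of -49.2 kcal/mol in electronic energy between the separate, relaxed molecules of the two sides at ωB97M-V/def2-TZVP//B3LYP-D3(BJ)/def2-SVP in the gas phase for the cyano member. The same ring closure brings a reaction energy of -49.2 kcal/mol in electronic energy between the separate, relaxed molecules of the two sides at ωB97M-V/def2-TZVP//B3LYP-D3(BJ)/def2-SVP in the gas phase for the bromo member. Last comes a reaction energy of -48.0 kcal/mol in electronic energy between the separate, relaxed molecules of the two sides at ωB97M-V/def2-TZVP//B3LYP-D3(BJ)/def2-SVP in the gas phase for the fluoro member.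

Now the saddle point itself, and one distance at a time. How long is the bond between C6 and C2 in each member? In rising order of the length of C6-C2 at the transition state: the trifluoromethyl member, 2.40 Å; the bromo member, 2.46 Å, and the chloro member, 2.47 Å, and the cyano member, 2.47 Å, and the fluoro member, 2.47 Å, and the methyl member, 2.48 Å, about the same. And the bond between C8 and C5? The optimised structures have C8-C5 measuring 2.09 Å at the transition state of the bromo member, C8-C5 measuring 2.12 Å at the transition state of the trifluoromethyl member and C8-C5 measuring 2.08 Å at the transition state of the fluoro member. The remaining three have C8-C5 measuring 2.08 Å at the transition state of the methyl member, C8-C5 measuring 2.09 Å at the transition state of the chloro member and C8-C5 measuring 2.09 Å at the transition state of the cyano member.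

How far have these bonds come on the way to the product? That question needs a measure of bond order: the bond orders are of Wiberg's kind, in the IAO basis, at B3LYP-D3(BJ)/def2-SVP. The transition state is early in all six members. Two of the carbon-bound groups give a sample of the progress: the two forming bonds have made 35% of their change in bond order on average at the transition state of the trifluoromethyl member, and the two forming bonds have made 34% of their change in bond order on average at the transition state of the cyano member. How evenly do the two forming bonds change? In rising order of the synchronicity at the transition state: the chloro member, 0.75, and the fluoro member, 0.75, and the methyl member, 0.75, and the bromo member, 0.76, and the cyano member, 0.77, about the same; the trifluoromethyl member, 0.83. Which of the two new bonds has come further? Among the halogen members, at the transition state of the bromo member, C8-C5 is further along than C6-C2, and at the transition state of the fluoro member, C6-C2 is less advanced than C8-C5. The third halogen member gives the same kind of statement: at the transition state of the chloro member, C6-C2 is less advanced than C8-C5. Turning to the carbon-bound groups, at the transition state of the methyl member, C6-C2 is less advanced than C8-C5, and at the transition state of the cyano member, C8-C5 is further along than C6-C2.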